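Take the reaction as drawn, `C[C:4]1=[CH:7][CH:9]=[CH:6]C1.c1coc(C[CH:1]=[O:2])n1>>C[C@@:4]12C[C@@H:6]([CH:9]=[CH:7]1)[C@@H:1](Cc1ncco1)[O:2]2`. What has to be made? The bonds to make are C6-C1 and C4-O2. What else changes in the drawing? C1-O2 drops to a single bond, C7-C4 drops to a single bond, C6-C9 drops to a single bond, and C9-C7 rises to a double bond. You can read all of this off the structures. The reacting atoms C4, C7, C9, C6, C1 and O2 make up a ring of six atoms at the transition state, and that transition state is endo in both members.

Now, what do we vary? The aldehyde `O=CCc1ncco1` stays as it is. The five-membered ring is `C[C:4]1=[CH:7][CH:9]=[CH:6]C1` in one member and `CO[C:4]1=[CH:7][CH:9]=[CH:6]C1` in the other: a methyl group in one, a methoxy group in the other. Where does the group sit? On C4, an atom that gains a bond in this step. That leaves you with three questions. What happens to the barrier? What happens to each new bond at the transition state? Where does the step end?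

Begin with the barrier. Here the level is ωB97M-V/def2-TZVP//B3LYP-D3(BJ)/def2-SVP in the gas phase, energies are told in electronic energy and a barrier is measured from the separated molecules, save where something else is named. Going across the pair, from the methyl member to the methoxy member the barrier in electronic energy above the separated molecules at ωB97M-V/def2-TZVP//B3LYP-D3(BJ)/def2-SVP in the gas phase goes down by 3.3 kcal/mol, from 13.3 kcal/mol to 10.0 kcal/mol.

Now step inside each transition state. Bond orders are Wiberg bond orders in the IAO basis, at B3LYP-D3(BJ)/def2-SVP. The group stands on C4. The next bond to ask about is C4-O2. How far has it come? The share of its change in bond order that C4-O2 has made at the transition state of the methoxy member, 24%, is smaller than that at the transition state of the methyl member, 31%. And what about C6-C1, at the other end of the ring being built, and the mean of the two forming bonds? The two members are about the same in the mean share of their change in bond order that the two forming bonds have made and the share of its change in bond order that C6-C1 has made, all at the transition state.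

Which of the two new bonds has come further in each member? At the transition state of the methyl member, C6-C1 is further along than C4-O2, and C6-C1 is further along than C4-O2 at the transition state of the methoxy member. How evenly do the two change? The synchronicity at the transition state of the methoxy member, 0.60, is smaller than that at the transition state of the methyl member, 0.73. And where on the path does the saddle point stand? The transition state is central in both members.

Where does the step end? The methyl member comes to `C[C@:4]12[CH:7]=[CH:9][C@H:6](C1)[C@@H:1](Cc1ncco1)[O:2]2` and the methoxy member to `CO[C@@:4]12[CH:7]=[CH:9][C@@H:6](C1)[C@H:1](Cc1ncco1)[O:2]2`, each with C4 now bound to O2. Compare the two ends of the step: the reaction energy in electronic energy between the separate, relaxed molecules of the two sides at ωB97M-V/def2-TZVP//B3LYP-D3(BJ)/def2-SVP in the gas phase for the methyl member, -16.6 kcal/mol, and that for the methoxy member, -17.0 kcal/mol, are about the same.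

To close, look at the two barriers once more: the barrier in electronic energy above the separated molecules at B3LYP-D3(BJ)/def2-SVP in the gas phase for the methyl member, 9.8 kcal/mol, is higher than that for the methoxy member, 6.6 kcal/mol.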